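`CC(=O)[N-:1]/[N+:7](C)=[N:8]/C(F)(F)F.FC(F)(F)[C:2]#[CH:4]>>CC(=O)[N:1]1[N:7](C)[N:8](C(F)(F)F)[CH:4]=[C:2]1C(F)(F)F`

`CC(=O)[N-:1]/[N+:7](C)=[N:8]/C(F)(F)F.C[C:2]#[CH:4]>>CC(=O)[N:1]1[N:7](C)[N:8](C(F)(F)F)[CH:4]=[C:2]1C`

The two reactions shown share their class: either one, taken from left to right as drawn, is a 1,3-dipolar cycloaddition of an azimine to an alkyne.

Both reactions have the same azimine on the left-hand side, a chain of three nitrogen atoms, N1, N7 and N8. N1 carries an acetyl group and the formal negative charge; N7 carries a methyl group and the formal positive charge; N8 carries a trifluoromethyl group and is joined to N7 by a double bond. Its partner in each case is a terminal alkyne, with the triple bond C4-C2 and a hydrogen on C4. The right-hand side of each reaction is one molecule, with a five-membered ring of N1, N7, N8, C4 and C2. Two bonds are new there: N8-C4 and N1-C2. No bond of the left-hand side is gone entirely: N8-N7 drops to a single bond, C4-C2 is drawn as a double bond, and N1 and N7 carry no formal charge. The one group that is changed sits on C2. In the trifluoromethyl member it is a trifluoromethyl group, in the methyl member a methyl group. On both sides of each reaction it is bonded directly to C2, an atom whose bonds change: on the left-hand side C2 is the alkyne carbon that bears it, and on the right-hand side C2 is the ring carbon joined to N1 and C4.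

Right-hand side less left-hand side, taken between the separate, relaxed molecules of the two sides: that is either member's reaction energy; lower means more negative or less positive, and a lower member is named only where the two differ by more than 1.0 kcal/mol; the same structures, those optimised at B3LYP-D3(BJ)/def2-SVP, are used at both levels; only the level changes; the reaction energies stay electronic and in the gas phase.

Taken at B3LYP-D3(BJ)/def2-SVP, the reaction energy is -69.0 kcal/mol in the trifluoromethyl member's case and -67.6 kcal/mol in the methyl member's, so that the trifluoromethyl member lies 1.4 kcal/mol lower.

At B3LYP-D3(BJ)/def2-TZVP the reaction energy of the trifluoromethyl member is -58.1 kcal/mol and that of the methyl member -57.8 kcal/mol: a difference of 0.3 kcal/mol, too close to call.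

The methyl member's reaction energy less the trifluoromethyl member's equals the energy of an exchange on paper, in which the methyl member's reaction runs forwards and the trifluoromethyl member's backwards.

The shifts from B3LYP-D3(BJ)/def2-SVP to B3LYP-D3(BJ)/def2-TZVP are +10.9 kcal/mol (the trifluoromethyl member) and +9.8 kcal/mol (the methyl member); that takes the difference from +1.4 kcal/mol to +0.3 kcal/mol: a change of 1.1 kcal/mol.

In this class, where 570 pairs of 377 reactions are counted, signs aside, the median is 9.5 kcal/mol for a reaction energy's shift and 1.1 kcal/mol for a difference's change, and 1.8 kcal/mol bounds the change in eight pairs out of ten; a lower member can be named at B3LYP-D3(BJ)/def2-SVP in 447 pairs: at B3LYP-D3(BJ)/def2-TZVP the same member is lower in 411, the other in none, and the call is too close in 36; this pair was itself counted.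

For a pair of the class that was not counted, take the difference at B3LYP-D3(BJ)/def2-TZVP to be its value at B3LYP-D3(BJ)/def2-SVP: within 1.8 kcal/mol of that value eight times out of ten; in 411 of the 447 ranked pairs the lower member stays the same; single reaction energies are shifted at least twice as much, 9.5 kcal/mol against 1.1 kcal/mol in the median; agreement between the two settings is counted; the accuracy of either level is a separate matter.

This pair's own difference changes by 1.1 kcal/mol between the two settings, within the rule's 1.8 kcal/mol; at B3LYP-D3(BJ)/def2-SVP the lower reaction energy belongs to the trifluoromethyl member; at B3LYP-D3(BJ)/def2-TZVP the call is too close.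

How often such an estimate holds was counted on some computed cases of the class; for further cases it may hold less often.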